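Start with the groups at the reacting atoms, read straight off the drawing: `Fc1ccccc1[C:4]([CH:9]=[C:6]=[O:2])=[O:5].C[C:1]#[CH:8]>>C[c:1]1[c:6](=[O:2])[cH:9][c:4](-c2ccccc2F)[o:5][cH:8]1`. C4 carries the aryl ring, a phenyl with fluorine on the ring carbon right beside the attachment point, and C4 is doubly bonded to O5. C9, the carbon beside C4, has one hydrogen beyond its two carbon neighbours. C6 is the ketene carbon, doubly bonded to C9 on one side and to O2 on the other, with no substituent of its own. On the alkyne, C1 carries the methyl group and C8 carries a single hydrogen, the terminal end of the triple bond.

As drawn, from left to right, this step is a [4+2] cycloaddition of an alpha-oxoketene with an alkyne to a 4H-pyran-4-one.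

Count the atoms. The stretch O5, C4, C9, C6 of the oxoketene gives four ring atoms, and C1 and C8 of the alkyne give two. The ends of that stretch are O5 and C6, and those are the atoms that meet the alkyne. Two bonds form: O5-C8 is a new bond, joining the oxygen to the terminal alkyne carbon, and C6-C1 is a new bond, joining the ketene carbon to the methyl-bearing carbon. Nothing in the drawing breaks outright; the other changes are shifts of bond order along the chain. O5-C4 drops to a single bond, and O5 goes from carbonyl oxygen to ring oxygen. C4-C9 rises to a double bond. C9-C6 drops to a single bond. C8-C1 drops from a triple to a double bond. O2 is drawn doubly bonded to C6 on both sides of the arrow and ends up as the ketone oxygen of the ring.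

Now walk round the product: O5, C8, C1, C6, C9, C4, back to O5, six atoms. The substituents in that order: hydrogen on C8, methyl on C1, the ketone oxygen O2 on C6, hydrogen on C9, the fluorophenyl ring on C4. The methyl group ends up beside the ketone carbon, and the hydrogen-bearing C8 stands beside the ring oxygen. The fluorophenyl ring stays on C4, the other neighbour of O5 in the ring.

How far a bond has come means the share that it has made of its change in Wiberg bond order between the path's two ends; energies are electronic, at B3LYP-D3(BJ)/def2-SVP, in the gas phase, counted from the complex of the two partners. The barrier comes to 22.1 kcal/mol, the reaction energy to -56.7 kcal/mol. The saddle point in numbers: O5-C8 2.16 Å (bond order 0.21) and C6-C1 2.09 Å (bond order 0.34). The 244 steps of its class, computed alike, have a median of 24% for how far the two forming bonds have come at the saddle point, and eight of ten lie between 15% and 27%; here it is 25% on the mean: this step lies inside that span. Halved at the median of their reaction energies, -58.4 kcal/mol, these steps show a median of 23% at the saddle points of the more downhill half and of 25% in the other half: in this class the bonds have come less far at the saddle points of the more downhill steps; this step is of the less downhill half. Beside two other classes computed alike, from the most downhill on, each with its median reaction energy and the median of how far the bonds have come at its saddle points: this step's own class, 244 steps: -58.4 kcal/mol, 24%; 57 steps of the kind a 1,3-dipolar cycloaddition of a nitrone to a nitrile: -16.6 kcal/mol, 40%; 136 steps of the kind a 1,3-shift of a silyl group from carbon to oxygen: -7.9 kcal/mol, 54%. Of every 100 steps of this step's class 0 have the bond in O5-C8's place further along at the saddle point, 67 the one in C6-C1's place, and in 33 the two are level or no call can be made; for this step no call can be made. Within 9 points of the median of this step's class: there lie eight of ten or more of its steps, and so much a next step of the class has to allow for; less far the more downhill that next step is.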